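Here is what the forecaster saw, and I start there too: `[BH3-:5][NH3+:3].C1CC([N:6]=[CH2:9])C1>>[BH2:5][NH2:3].C1CC([NH:6][CH3:9])C1`.

As drawn, from left to right, this step is a transfer of two hydrogens from an amine borane to an imine.

Partner A is `[BH3-:5][NH3+:3]`, which bears H5, H3, N3 and B5, and partner B is `[CH2:9]=[N:6]C1CCC1`, which bears N6 and C9.

I read the atoms one at a time. B5 is bonded to N3. H5 sits on B5. H3 sits on N3. Partner B has a double bond between N6 and C9. Partner B also carries a four-membered carbon ring. Two bonds form: H3-N6 and H5-C9. Two bonds break: H3-N3 and B5-H5. C9-N6 drops to a single bond. That settles the bookkeeping.

The forecaster reasoned that H5 on B5 would be the electron-rich hydrogen. It reasoned that C9 would be the electrophilic end of the double bond. The forecaster thought that H3 on N3 would be acidic and that N6 would be basic. The forecaster argued that H5 would have to leave a strong bond. It argued that C9 should be only modestly electrophilic, since nothing on the imine would activate it. So the forecaster expected the transfer of H5 to be the harder and more advanced event. It expected the transfer of H3 to trail and to stay partly developed. The forecaster pictured H5-C9 as well on the way to a carbon-hydrogen bond. It pictured H3-N3 as only moderately stretched. The forecaster concluded that the transition state should sit central overall. The forecaster reasoned that ordering the partners into a cyclic arrangement would cost entropy. It concluded that the climb above the complex should include that cost.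

That is the whole forecast. I set it down and open the calculation.

What follows is free energy (harmonic, 1 atm) at M06-2X/def2-TZVP on geometries from B3LYP-D3(BJ)/def2-SVP in the gas phase wherever nothing else is named, with each barrier counted from the complex of the two partners.

I begin with what the partners pay to reach the saddle point. The electronic distortion energy of partner A at B3LYP-D3(BJ)/def2-SVP in the gas phase, 26.8 kcal/mol, is larger than that of partner B, 8.5 kcal/mol. Set against that is an electronic interaction energy of -30.7 kcal/mol between the two distorted partners at the transition state at B3LYP-D3(BJ)/def2-SVP in the gas phase. The 26.8 kcal/mol of electronic energy to distort partner A, the 8.5 kcal/mol of electronic energy to distort partner B and the electronic interaction energy of -30.7 kcal/mol between them add up to the barrier of 4.6 kcal/mol in electronic energy above the separated molecules at B3LYP-D3(BJ)/def2-SVP in the gas phase.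

One climb is still open, the one counted from the complex. Next comes a 19.6 kcal/mol barrier in free energy (harmonic, 1 atm) above the complex of the two partners at M06-2X/def2-TZVP//B3LYP-D3(BJ)/def2-SVP in the gas phase. The blind forecast of 24.0 kcal/mol for the barrier in free energy (harmonic, 1 atm) above the complex of the two partners at M06-2X/def2-TZVP//B3LYP-D3(BJ)/def2-SVP in the gas phase came out 4.4 kcal/mol too high. The whole step then comes to a reaction energy of -26.2 kcal/mol in free energy (harmonic, 1 atm) between the minima at the two ends of the path at M06-2X/def2-TZVP//B3LYP-D3(BJ)/def2-SVP in the gas phase.

What about the frontier levels? The gap from the HOMO of partner A to the LUMO of partner B at B3LYP-D3(BJ)/def2-SVP, 7.0 eV, and the gap from the HOMO of partner B to the LUMO of partner A at B3LYP-D3(BJ)/def2-SVP, 7.0 eV, are about the same.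

I move to the saddle point itself. It has a single imaginary frequency of 1284i cm-1. Which stretches carry that mode? H3-N6 makes up 43% of the stretching of the four forming and breaking bonds in the imaginary mode, and H3-N3 makes up 41% of the stretching of the four forming and breaking bonds in the imaginary mode. H5-C9 makes up 10% of the stretching of the four forming and breaking bonds in the imaginary mode, and B5-H5 makes up 6% of the stretching of the four forming and breaking bonds in the imaginary mode.

I take the lengths one bond at a time. Start with the carbon end. The optimised structure has an H5-C9 distance of 1.56 Å at the transition state. The forecast of 1.45 Å for H5-C9 came out 0.11 Å too short.

Then the bond on N3 that breaks. It starts from an H3-N3 distance of 1.04 Å at the reactant end of the path and stands at an H3-N3 distance of 1.24 Å at the transition state. The forecast of 1.20 Å for H3-N3 came out 0.04 Å too short, which counts as a hit.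

Two contacts remain. The saddle point also has an H3-N6 distance of 1.35 Å and a B5-H5 distance of 1.34 Å.

Now the electrons and the progress of the bonds. The charges are IAO charges and the bond orders are of Wiberg's kind, in the IAO basis, at B3LYP-D3(BJ)/def2-SVP.

And the charge between the partners? Partner A has given up 0.05 e of charge at the transition state, and partner B has taken up 0.05 e of charge at the transition state.

Along the path the bonds change in one stage.

How far has each bond come by the saddle point? H5-C9 has covered 33% of the way to its product bond order at the transition state, and H3-N3 has covered 37% of the way to its product bond order. H3-N6 has covered 37% of the way to its product bond order, and B5-H5 has covered 36% of the way to its product bond order. On average the four forming and breaking bonds stand at 36% of their change in bond order. H3-N6, H5-C9, H3-N3 and B5-H5 are about equally far along at the transition state.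

The blind forecast that the transition state would be central does not hold: the saddle point is early.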